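In `Clc1ccc(-c2cc[c:8]([N+:3]#[C-:5])cc2)cc1>>Clc1ccc(-c2cc[c:8]([C:5]#[N:3])cc2)cc1` the reacting atoms are C8, N3 and C5, and the groups on them can be read straight off the drawing. C8 is a carbon of a benzene ring; it bears no hydrogen, and its two ring neighbours bear one hydrogen each. N3 is bonded to C8 and, by a triple bond, to C5. C5 is the end of that group and bears nothing further.

As drawn, from left to right, this step is a rearrangement of an isocyanide to a nitrile.

What else does the reactant hold? It has two benzene rings, six carbons each, joined by one carbon-carbon single bond. In the ring that holds C8, this link stands at the carbon opposite C8. In the other ring, a chlorine stands at the carbon opposite the link. No bond to the link carbons or to the chlorine changes in this step, and one molecule stands on each side of the arrow.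

Where do the formal charges lie? N3 bears a positive formal charge and C5 a negative one, and the molecule as a whole is neutral.

Which bonds change? Two: C8-N3 breaks and C8-C5 forms, in the same step. The triple bond between N3 and C5 stands on both sides of the arrow.

What is new in the product? In `[N:3]#[C:5][c:8]1ccc(-c2ccc(Cl)cc2)cc1`, C8 bears C5, the carbon of a cyano group, and N3 is the end atom of that group, with no formal charge on either atom.

The geometries come from B3LYP-D3(BJ)/def2-SVP; the barriers, electronic energies in the gas phase, count from the reactant at its lowest located minimum. +0.3 kcal/mol: by so much this step's barrier moves from B3LYP/def2-SVP, 41.7 kcal/mol, to B3LYP-D3(BJ)/def2-SVP, 42.0 kcal/mol. Its class, 192 steps computed alike, has a median of +0.2 kcal/mol for that change, with eight of ten from -0.1 kcal/mol to +0.4 kcal/mol: this step lies inside that span. Between B3LYP/def2-SVP and B3LYP-D3(BJ)/def2-SVP the class's median move is small, +0.2 kcal/mol: on a next step of this class computed alike it is the allowance that counts: 0.3 kcal/mol around the barrier at B3LYP/def2-SVP with the median added, as in eight of ten or more of these steps. For this step too the sum came within the allowance: 41.9 kcal/mol, 0.1 kcal/mol from its barrier at B3LYP-D3(BJ)/def2-SVP.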